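The forecaster could see the drawn reaction, the bonds that change, the level and the medium, and it could see no number of the calculation. The reaction in question is `C[N:4](C)C.C1CC[CH:3]([Br:5])C1>>C[N+:4](C)(C)[CH:3]1CCCC1.[Br-:5]`. As drawn, from left to right, this step is a Menshutkin reaction (an amine with an alkyl halide). Partner A is `C[N:4](C)C`, which bears N4, and partner B is `[Br:5][CH:3]1CCCC1`, which bears C3 and Br5.

Read from the drawing, N4 in partner A bears three methyl groups. Partner B contains a ring of five carbon atoms. C3 is the ring carbon that bears Br5, and its two ring neighbours make it a secondary carbon. Both molecules on the left of the arrow are neutral. On the right, N4 bears four carbon substituents and a formal positive charge, and Br5 stands alone as a bromide anion. In this step N4-C3 forms and C3-Br5 breaks.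

What might someone conclude from these drawings alone about the height of the barrier and the shape of the saddle point? The forecaster reasoned that the lone pair of N4 would attack C3 from the side opposite the bromine. It reasoned that a secondary carbon would take such an attack less readily than a primary one. The ring was expected to pay some cost as the carbon flattened, though it should tolerate that flattening fairly well. The forecaster thought that the three methyl groups would press against the hydrogens next to C3, and that this contact should raise the barrier. Bromide should leave readily, which would keep the barrier from climbing without limit. The forecaster concluded that these effects would combine into one estimate of the barrier in electronic energy above the reactant complex. For the saddle point the forecaster pictured a stretched carbon-bromine bond and a forming nitrogen-carbon bond that would still be long. It concluded that the transition state would be central, since charge separation would be only partly developed and both bonds would be partly formed.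

Now the calculation. In it, the path runs in one stage. For the energies that follow, unless something else is named, an energy here is an electronic energy at B3LYP-D3(BJ)/def2-TZVP on geometries from B3LYP-D3(BJ)/ma-def2-SVP (with p functions on hydrogen) in a conductor-like polarizable continuum model of acetonitrile, and a barrier is counted from the complex of the two partners; the geometries were optimised in that medium too.

The frontier orbitals are the place to begin. Partner A has the HOMO of partner A at -6.0 eV at B3LYP-D3(BJ)/ma-def2-SVP (with p functions on hydrogen). Partner B has the LUMO of partner B at -0.6 eV at B3LYP-D3(BJ)/ma-def2-SVP (with p functions on hydrogen). Across the two possible pairings, the gap from the HOMO of partner A to the LUMO of partner B at B3LYP-D3(BJ)/ma-def2-SVP (with p functions on hydrogen), 5.4 eV, is smaller than the gap from the HOMO of partner B to the LUMO of partner A at B3LYP-D3(BJ)/ma-def2-SVP (with p functions on hydrogen), 7.9 eV.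

What does reshaping the partners cost on the way to the saddle point? The electronic distortion energy of partner B at B3LYP-D3(BJ)/ma-def2-SVP (with p functions on hydrogen) in a conductor-like polarizable continuum model of acetonitrile, 15.4 kcal/mol, is larger than that of partner A, 0.1 kcal/mol. Alongside that cost stands an electronic interaction energy of -9.6 kcal/mol between the two distorted partners at the transition state at B3LYP-D3(BJ)/ma-def2-SVP (with p functions on hydrogen) in a conductor-like polarizable continuum model of acetonitrile.

What part does the surrounding continuum play in the barrier? Going from the gas phase to a conductor-like polarizable continuum model of acetonitrile at B3LYP-D3(BJ)/ma-def2-SVP (with p functions on hydrogen), both on the geometries optimised in a conductor-like polarizable continuum model of acetonitrile, in electronic energy, lowers the barrier, counted from the separated molecules, by 7.9 kcal/mol. With a second continuum, going from the gas phase to a conductor-like polarizable continuum model of dichloromethane at B3LYP-D3(BJ)/ma-def2-SVP (with p functions on hydrogen), both on the geometries optimised in a conductor-like polarizable continuum model of acetonitrile, in electronic energy, lowers the barrier, counted from the separated molecules, by 6.9 kcal/mol. With a third, going from the gas phase to a conductor-like polarizable continuum model of water at B3LYP-D3(BJ)/ma-def2-SVP (with p functions on hydrogen), both on the geometries optimised in a conductor-like polarizable continuum model of acetonitrile, in electronic energy, lowers the barrier, counted from the separated molecules, by 8.1 kcal/mol.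

How high, then, is the barrier above the complex that the two partners form? Keeping the structures of the saddle point and of the minima on both sides as B3LYP-D3(BJ)/ma-def2-SVP (with p functions on hydrogen) gave them, the barrier in electronic energy above the complex of the two partners in a conductor-like polarizable continuum model of acetonitrile is 9.3 kcal/mol at B3LYP-D3(BJ)/ma-def2-SVP (with p functions on hydrogen), 13.9 kcal/mol at PBE0-D3(BJ)/def2-TZVP, 15.0 kcal/mol at ωB97M-V/def2-TZVP, 14.7 kcal/mol at ωB97X-D/def2-TZVP and 10.4 kcal/mol at B3LYP-D3(BJ)/def2-TZVP. The blind forecast of 27.0 kcal/mol for the barrier in electronic energy above the complex of the two partners at B3LYP-D3(BJ)/def2-TZVP//B3LYP-D3(BJ)/ma-def2-SVP (with p functions on hydrogen) in a conductor-like polarizable continuum model of acetonitrile was 16.6 kcal/mol too high. Over the whole step the calculation has a -25.5 kcal/mol reaction energy in electronic energy between the minima at the two ends of the path at B3LYP-D3(BJ)/def2-TZVP//B3LYP-D3(BJ)/ma-def2-SVP (with p functions on hydrogen) in a conductor-like polarizable continuum model of acetonitrile.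

The geometry of the saddle point remains, and each of the two changing bonds has its own length to examine. Take the bond that forms. The path ends with N4-C3 measuring 1.54 Å at the product end of the path, and the optimised saddle point has N4-C3 measuring 2.55 Å at the transition state. The forecast of 2.10 Å for N4-C3 was 0.45 Å too short.

Now the bond that breaks. The path opens with C3-Br5 measuring 2.03 Å at the reactant end of the path, and the saddle point has C3-Br5 measuring 2.59 Å at the transition state. The forecast of 2.52 Å for C3-Br5 was 0.07 Å too short, which counts as a hit. Between the incoming and the outgoing atom the optimised structure shows an angle N4-C3-Br5 of 151° at the transition state.

Lengths alone leave open how far each bond has come, and the electron distribution is the next thing to ask about. For the progress of the two bonds, by bond order is meant the Wiberg bond order in the IAO basis, by charge the IAO charge, at B3LYP-D3(BJ)/ma-def2-SVP (with p functions on hydrogen). The saddle point carries an N4-C3 bond order of 0.18 at the transition state and a C3-Br5 bond order of 0.43. N4-C3 stands at 20% of its change in bond order, and C3-Br5 stands at 52% of its change in bond order. Along the path C3-Br5 changes before N4-C3. The calculation assigns a synchronicity of 0.55 at the transition state. Between the partners, partner A has given up 0.17 e of charge at the transition state, and partner B has taken up 0.17 e of charge at the transition state. On average the two forming and breaking bonds stand at 36% of their change in bond order at the transition state. The blind forecast that the transition state would be central does not hold: the saddle point is early.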